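How high is the barrier for this ring closure, and how near did a forecast made from the structures alone come?

Start with what the forecaster had in hand: the structures, the bonds that change, the level and the medium. It had no number from the calculation. You can stand in the same place. Here is the reaction as drawn: `c1coc(/[CH:9]=[CH:2]/[CH:6]=[CH2:5])c1.FC[CH:7]=[O:1]>>FC[C@@H:7]1[C@@H:9](c2ccco2)[CH:2]=[CH:6][CH2:5][O:1]1`. As drawn, from left to right, this step is a hetero-Diels-Alder reaction of a diene with a heterodienophile. Partner A is `[CH2:5]=[CH:6]/[CH:2]=[CH:9]/c1ccco1`, which bears C2, C5, C6 and C9, and partner B is `[O:1]=[CH:7]CF`, which bears O1 and C7.

Read the labels along the chain of partner A. C9 carries the furan ring and is double-bonded to C2, C2 is joined to C6, and C6 is double-bonded to C5, the methylene end. In partner B, C7 is the carbonyl carbon, double-bonded to O1, and it carries the fluoromethyl group. Two bonds form, C9-C7 and C5-O1, and they close a ring of six atoms: O1, C7, C9, C2, C6 and C5. Reading across the arrow, C2-C6 rises to a double bond, C9-C2 drops to a single bond, C6-C5 drops to a single bond and C7-O1 drops to a single bond. The path in question is the exo one.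

Now follow the forecaster. It reasoned that the furan ring would make C9 the most nucleophilic carbon of the chain, which is probably mistaken, since a furan on C9 should give that role to the far end, C5. It expected C7 to be the electrophilic end of the carbonyl. It expected the fluoromethyl group to add to that electrophilic character. The forecaster concluded that the pairing would be strongly asynchronous. It expected C9-C7 to be the well-advanced bond at the transition state. It expected C5-O1 to lag, with the oxygen still distant from C5.

For the height of the climb, the forecaster argued that a carbonyl partner with no catalyst would be reluctant, since its carbon-oxygen pi bond should be strong. It thought the furan ring and the fluorine should help by narrowing the frontier gap. From this balance the forecaster inferred one figure for the barrier. It pictured a central transition state, with one bond fairly advanced and the other quite long.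

How long are the new bonds at the transition state? The saddle point has a single imaginary frequency of 533i cm-1. Its optimised structure has C9-C7 at 2.12 Å at the transition state. The forecast of 2.05 Å for C9-C7 was 0.07 Å too short, which counts as a hit. For the other new bond, the same structure shows C5-O1 at 1.94 Å. The forecast of 2.40 Å for C5-O1 was 0.46 Å too long. The finished ring has C9-C7 at 1.55 Å at the product end of the path and C5-O1 at 1.41 Å.

What does the climb cost? What follows is electronic energy at ωB97M-V/def2-TZVP on geometries from B3LYP-D3(BJ)/def2-SVP in the gas phase, with each barrier counted from the separated molecules, wherever nothing else is named. The calculation gives this step a 27.3 kcal/mol barrier at ωB97M-V/def2-TZVP//B3LYP-D3(BJ)/def2-SVP in the gas phase, in electronic energy, above the separated molecules. The blind forecast of 25.0 kcal/mol for the barrier in electronic energy above the separated molecules at ωB97M-V/def2-TZVP//B3LYP-D3(BJ)/def2-SVP in the gas phase was 2.3 kcal/mol too low. And the energy of the whole step? Here the calculation arrives at a -23.8 kcal/mol reaction energy at ωB97M-V/def2-TZVP//B3LYP-D3(BJ)/def2-SVP in the gas phase, in electronic energy, between the separate, relaxed molecules of the two sides.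

How do the frontier orbitals of the two molecules line up? For partner A, the computed values are the HOMO of partner A at -5.5 eV at B3LYP-D3(BJ)/def2-SVP and the LUMO of partner A at -1.6 eV at B3LYP-D3(BJ)/def2-SVP. For partner B, they are the HOMO of partner B at -7.5 eV at B3LYP-D3(BJ)/def2-SVP and the LUMO of partner B at -1.3 eV at B3LYP-D3(BJ)/def2-SVP. The gap from the HOMO of partner A to the LUMO of partner B at B3LYP-D3(BJ)/def2-SVP, 4.2 eV, is smaller than the gap from the HOMO of partner B to the LUMO of partner A at B3LYP-D3(BJ)/def2-SVP, 5.9 eV.

That leaves the look of the transition state. The bond orders are of Wiberg's kind, in the IAO basis and the charges are IAO charges, at B3LYP-D3(BJ)/def2-SVP. Begin with the two molecules as wholes. Partner A has given up 0.18 e of charge at the transition state, and partner B has taken up 0.18 e of charge at the transition state. Along the old chain, the structure shows a bond order of 1.47 for C2-C6 at the transition state, a bond order of 1.33 for C9-C2 and a bond order of 1.40 for C6-C5. The carbonyl stands at a bond order of 1.42 for C7-O1. Now the new bonds: the bond order of C9-C7 at the transition state, 0.41, and that of C5-O1, 0.42, are about the same. C9-C7 stands at 43% of its change in bond order at the transition state, and C5-O1 stands at 43% of its change in bond order. Turning to the vibration, C9-C7 makes up 51% of the stretching of the two forming bonds in the imaginary mode, and C5-O1 makes up 49% of the stretching of the two forming bonds in the imaginary mode. The path has a single stage. At the transition state, C9-C7 and C5-O1 are about equally far along. The pairing is more synchronous than forecast, and the guess that C9-C7 would be well ahead does not hold. The blind forecast that the transition state would be central holds: this is a central transition state.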